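`C[C:4](=O)[O:7]/[C:3](C)=[N:1]/CC#N`

The bonds you have to make and break are these: N1-C4 forms and O7-C4 breaks, in the reaction `C[C:4](=O)[O:7]/[C:3](C)=[N:1]/CC#N>>C[C:4](=O)[N:1](CC#N)[C:3](C)=[O:7]`. The step drawn here, read from left to right, is a Mumm rearrangement.

So what are you looking at in the reactant? It is an open chain with no ring in it. Take C4 to begin with. It is the carbonyl carbon of an acetyl group, so it bears a methyl group and a carbonyl oxygen, and its remaining single bond goes to O7. O7 is the bridge of the chain, with single bonds to C4 and to C3. And what does C3 carry? It has a methyl group of its own, the single bond to O7 and a double bond to N1. N1 bears that double bond and a single bond to a methylene carbon, and this methylene carbon carries the cyano group.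

Now, which atoms take part in the change? There are four: N1, C3, O7 and C4. C4 gives up O7 and takes N1 as its new partner, and it keeps its methyl group and its carbonyl oxygen. What, then, happens at C3? It keeps both of its neighbours, N1 and O7, and only the bond orders change: C3-O7 rises to a double bond, and C3-N1 drops to a single bond.

The product is `C[C:4](=O)[N:1](CC#N)[C:3](C)=[O:7]`, again with no ring. New in it are the N1-C4 bond and the carbonyl group at C3, with O7 as its oxygen. N1 now bears two acetyl groups and the cyanomethyl group.

Barriers from the reactant at its lowest located minimum, in electronic energy, in the gas phase, on geometries optimised at B3LYP-D3(BJ)/def2-SVP. Between B3LYP-D3(BJ)/def2-SVP and B3LYP-D3(BJ)/def2-TZVP this step's barrier moves by +0.4 kcal/mol: from 17.3 kcal/mol to 17.7 kcal/mol. The class's own record, 110 steps computed alike: a median move of -0.1 kcal/mol, eight of ten from -0.6 kcal/mol to +0.5 kcal/mol: this step lies inside that span. The class's median move, -0.1 kcal/mol, is small: what counts on a next step of this class computed alike is the allowance: the barrier at B3LYP-D3(BJ)/def2-SVP with the median added came within 0.6 kcal/mol of the barrier at B3LYP-D3(BJ)/def2-TZVP in eight of ten or more of these steps. For this step the sum is 17.2 kcal/mol and the barrier at B3LYP-D3(BJ)/def2-TZVP 17.7 kcal/mol: 0.5 kcal/mol apart, within the allowance; without the median added the miss is 0.4 kcal/mol; this step is itself among the 110 steps counted.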